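Bonds to sort out on this step, labels as drawn: `O=[C:4]=[CH2:3].C1C[CH:6]=[CH:9]O1>>O=[C:4]1[CH2:3][C@H:9]2OCC[C@@H:6]12`. As drawn, from left to right, this step is a [2+2] cycloaddition of a ketene with an alkene to a cyclobutanone. C3-C9 forms and C4-C6 forms, two new bonds, each joining one molecule to the other. C3-C4 drops to a single bond, and C6-C9 drops to a single bond. On the left, the ketene `[CH2:3]=[C:4]=O` is a short chain of two carbons and one oxygen. C3 is its methylene end, with two hydrogens, and C4 is the central carbon, which carries the oxygen. The alkene `[CH:6]1=[CH:9]OCC1` is a five-membered ring with one oxygen in it. Its double bond is C6-C9, where C9 carries the ring oxygen and C6 a ring methylene group. On the right, `O=[C:4]1[CH2:3][C@H:9]2OCC[C@@H:6]12` is a single molecule with two rings: a four-membered ketone ring fused to a five-membered ring that holds one oxygen. The edge shared by the two rings is C6-C9, and C4 is the ketone carbon. C6 and C9 are stereocentres in the product, each with one hydrogen, and the drawing gives both a defined configuration. In this class two molecules become one; both reaction energies are taken between the separate, relaxed molecules of the two sides, the reactant side's energy being taken off the product side's; the geometries, the harmonic frequencies and the energies all come from one level, B3LYP-D3(BJ)/def2-SVP in the gas phase. In electronic energy the reaction energy is -26.0 kcal/mol, with zero-point energy -21.3 kcal/mol: this step's correction comes to +4.7 kcal/mol. Zero-point energy is what vibrations hold even at absolute zero; where two molecules join, part of their translation and rotation turns into new vibrations, which add to the product side's zero-point energy. Across all classes, over 22,029 computed steps in which two molecules become one (none larger than 28 non-hydrogen atoms), the middle one of the corrections is +4.5 kcal/mol; four in five stay between +3.4 kcal/mol and +5.6 kcal/mol; a step of an unknown class can go by this: add 4.5 kcal/mol to its electronic reaction energy, give or take 1.1 kcal/mol. That margin comes from the classes counted, most of them cycloadditions, and holds less often outside them. Among 85 counted steps of this class the median correction is +4.1 kcal/mol; +3.5 kcal/mol to +5.0 kcal/mol holds four in five; this step's own correction lies inside that range. The finer rule puts the reaction energy with zero-point energy of a further step of the class at its electronic reaction energy plus 4.1 kcal/mol, margin 0.9 kcal/mol, that range's farthest reach from its median; a margin here is on the correction alone, not on the reaction energy's own accuracy. Worked on this step, the rule by the count of molecules gives -21.5 kcal/mol; computed: -21.3 kcal/mol; 0.2 kcal/mol apart, inside the count's margin of 1.1 kcal/mol. By the class's rule the estimate is -26.0 kcal/mol plus 4.1 kcal/mol, or -21.9 kcal/mol: a gap of 0.6 kcal/mol to the computed -21.3 kcal/mol, inside that rule's margin of 0.9 kcal/mol; of the two the rule by the count of molecules lands nearer.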